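Which bonds form, and does any bond break? Start from the drawing `C[C:10]#[N:7].N[C:2](N)=[NH:4]>>C[C:10]1=[N:7][C:2](N)(N)[NH:4]1`. You see two bonds on the right that were absent on the left: C10-N4 forms, and N7-C2 forms. Nothing in the first reaction is drawn with a bond that breaks outright. Two bonds that were already there are drawn with another order in the product. C2-N4 drops to a single bond. The link between C10 and N7, a triple bond on the left, is drawn double on the right.

Now meet the molecules. `C[C:10]#[N:7]` is acetonitrile: a methyl group sits on C10, and C10 with N7 makes up the cyano group. `N[C:2](N)=[NH:4]` is guanidine: the central carbon C2 carries two amino groups and is doubly bonded to N4, which holds one hydrogen. The product `C[C:10]1=[N:7][C:2](N)(N)[NH:4]1` is a four-membered ring. Going round it you meet C10, N7, C2 and N4, and then C10 again. C10 keeps its methyl group. C2 keeps both amino groups and now has single bonds to four nitrogen atoms. N4 keeps its hydrogen. What is there at the end that was not there at the start is the ring itself, and with it one molecule where two stood.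

Turn to `N[C:8](=[O:12])/[C:5](N)=[CH:3]/O>>N[C:8]1=[C:5](N)[C@@H:3](O)[O:12]1`. One bond forms here, C3-O12, and again nothing is drawn with a bond that breaks. Three bonds along the chain are redrawn. C5-C3 drops to a single bond. C8-C5 rises to a double bond. C8-O12 drops to a single bond.

The starting molecule `N[C:8](=[O:12])/[C:5](N)=[CH:3]/O` is one open chain. C8 is the carbon of a primary amide: it bears an amino group and the carbonyl oxygen O12. C5, next to it, bears another amino group and is doubly bonded to C3. C3 holds a hydroxyl group and one hydrogen. The product `N[C:8]1=[C:5](N)[C@@H:3](O)[O:12]1` is a four-membered ring. Going round it you meet O12, C8, C5 and C3. The carbonyl group is gone, and O12 is now a ring oxygen between C8 and C3. The carbon-carbon double bond stands between C8 and C5, each of which keeps its amino group. C3 has four single bonds, keeps its hydroxyl group and its hydrogen, and is drawn with a defined configuration.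

Where are the two reactions alike? Each closes a ring of four atoms, and in each the reacting atoms form a ring of four atoms at the transition state. Each product ring holds one double bond. Each starting side has a double bond from carbon to a heteroatom that ends up single, and amino groups ride along unchanged in both. The differences are just as plain in the drawings. One ring is built of two carbons and two nitrogens, the other of three carbons and one oxygen. One closure needs two new bonds, the other needs one. A cyano group appears in one drawing alone, a hydroxyl group and a carbonyl group in the other alone. Count what goes in, and look at where the hydrogens stay: the first reaction starts from two molecules, the second reaction from one; in neither is a hydrogen among the atoms whose bonds form or break.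

All barriers here stand at ωB97M-V/def2-TZVP on geometries from B3LYP-D3(BJ)/def2-SVP in the gas phase; the first reaction's barriers are counted from the separated molecules, the second's from the minimum at the reactant end of the path. Zero-point and thermal terms come from a frequency calculation at B3LYP-D3(BJ)/def2-SVP, at 298.15 K. For the first reaction, in kcal/mol: 46.2 in electronic energy, 47.1 with zero-point energy, 46.4 as an enthalpy, 58.2 as a free energy (harmonic, 1 atm), 56.4 as a free energy (low modes after Grimme, 1 M). The second reaction's barrier in kcal/mol: electronic energy 47.2; with zero-point energy 46.4; enthalpy 46.0; free energy (harmonic, 1 atm) 47.0; free energy (low modes after Grimme, 1 M) 46.8. At 298.15 K a move of the standard state from 1 atm to 1 M takes 1.9 kcal/mol (RT ln 24.46) off a free-energy barrier where two molecules become one saddle point, as in the first reaction; where one species goes in, as in the second reaction, it changes nothing. What is left of the last step once the standard state is set aside, +0.1 in the first reaction and -0.2 kcal/mol in the second, is the low modes' treatment after Grimme.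

With acetonitrile and guanidine on one side and the open chain on the other, from enthalpy to free energy (harmonic, 1 atm) the first reaction's barrier shifts by +11.8 and the second reaction's by +1.0 kcal/mol; 10.8 kcal/mol lies between the two steps, and the higher one is the first reaction's. Acetonitrile and guanidine are one structure at the saddle point, held where C10-N4 and N7-C2 form. The first reaction's step from enthalpy to free energy (harmonic, 1 atm), +11.8 kcal/mol, by its parts: +10.6 from translation, +4.5 from rotation, -3.3 kcal/mol from vibrations. The amide chain is still one structure at its saddle point, where C3-O12 forms. Of the second reaction's step of +1.0 kcal/mol from enthalpy to free energy (harmonic, 1 atm), translation gives 0.0, rotation 0.0, the vibrations +1.0 kcal/mol. Side by side, translation and rotation, the motion of whole molecules, move the first reaction's barrier by +15.1 and the second reaction's by 0.0 kcal/mol: in the first reaction the vibrations give back a part of what the lost motion costs. The step from enthalpy to free energy is the higher for the reaction from two molecules, as in 100 of 100 pairs of this kind. At the saddle point the two partners are one structure: what were free motions of two whole molecules are vibrations of one; that costs entropy, and so free energy at 298.15 K. Keeping both ring closures in view, zero-point energy shifts the second reaction's barrier by -0.8 and the first reaction's by +0.9 kcal/mol; 1.7 kcal/mol lies between the two steps, and the lower one is the second reaction's. Put the ring made from two molecules beside the ring made from one chain, and the two barriers, within 1.0 kcal/mol of each other in electronic energy, lie 9.6 kcal/mol apart in free energy (low modes after Grimme, 1 M), the first reaction's the higher.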